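Let us put on the board what the forecaster could see, and what it could not. It could see the two drawn structures, `C[N:3]([N:9]=[O:1])[CH:6]=O` going to `C/[N:3]=[N+:9](\[O-:1])[CH:6]=O`, and the bonds that change. It could see none of the numbers of the calculation.

We read the drawing ourselves. N3 carries a methyl group, the formyl carbon C6 and the nitroso nitrogen N9, and N9 carries O1. In the product C6 sits on N9. C6-N9 forms. N3-C6 breaks. The methyl group and the formyl oxygen keep their bonds. C6, N3 and N9 are the reacting atoms, and they make a ring of three atoms at the transition state.

Now the reasoning from the structures alone. The forecaster pictured C6 bridging the two nitrogens on its way across. The forecaster argued that a carbonyl carbon should migrate with some ease, since its oxygen could take up electron density while N9 begins to bond to it. Against this, the forecaster held that the amide conjugation between N3 and the formyl group would have to be given up. It reasoned that the nitroso nitrogen would be a weak nucleophile, and that the bridge of three atoms would cost energy. Weighing the two sides, the forecaster guessed a barrier. The forecaster thought that the product should lie close to the reactant in energy, so the transition state was expected to be central. For the geometry, the forecaster reasoned that both partial bonds to C6 would be stretched over the nitrogen-nitrogen distance. It expected the breaking bond to keep some amide character, so it guessed that bond as the shorter of the two.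

We turn to the calculation, geometry first. At the start we have N3-C6 measuring 1.40 Å at the reactant end of the path. The saddle point shows C6-N9 at 1.75 Å and N3-C6 at 1.81 Å at the transition state. The guess that the breaking bond would be the shorter of the two does not hold. At the far side the new bond settles as C6-N9 measuring 1.51 Å at the product end of the path. The vibration that carries the system over the top is a single imaginary frequency of 391i cm-1.

How far have the two bonds come at that point? A word on terms: the charges are IAO charges and the bond orders are of Wiberg's kind, in the IAO basis, at B3LYP-D3(BJ)/def2-SVP. The calculation gives C6-N9 with a bond order of 0.47 at the transition state and N3-C6 with a bond order of 0.45. On the average, the two forming and breaking bonds have made 58% of their change in bond order on average. As for the course of the path, along the path N3-C6 and C6-N9 change together.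

What does the climb cost? For the bookkeeping, energies are given in electronic energy at M06-2X/def2-TZVP//B3LYP-D3(BJ)/def2-SVP in the gas phase, unless something else is named, and a barrier is counted from the minimum at the reactant end of the path. The calculation gives a 52.7 kcal/mol barrier in electronic energy above the minimum at the reactant end of the path at M06-2X/def2-TZVP//B3LYP-D3(BJ)/def2-SVP in the gas phase. From one end of the path to the other it gives a reaction energy of 21.5 kcal/mol in electronic energy between the minima at the two ends of the path at M06-2X/def2-TZVP//B3LYP-D3(BJ)/def2-SVP in the gas phase. At this level the product lies higher, relative to the reactant, than the forecaster guessed.

Now we go through the guesses one by one. On the height: the blind forecast of 38.0 kcal/mol for the barrier in electronic energy above the minimum at the reactant end of the path at M06-2X/def2-TZVP//B3LYP-D3(BJ)/def2-SVP in the gas phase came out 14.7 kcal/mol too low. On where the saddle point lies: the blind forecast that the transition state would be central holds: the transition state is central. On the new bond: the blind forecast of 1.90 Å for C6-N9 at the transition state came out 0.15 Å too long, which counts as a hit. On the old bond: the forecast of 1.80 Å for N3-C6 came out 0.01 Å too short, which counts as a hit.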